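Bonds to make and bonds to change, named by their labels: that is our task today, and you read them off this reaction: `COC(=O)[C:6]#[N+:9][S-:8].C[C:7](C)=[CH:2]OC(F)(F)F>>COC(=O)[C:6]1=[N:9][S:8][C:7](C)(C)[C@H:2]1OC(F)(F)F`. The step drawn here, read from left to right, is a 1,3-dipolar cycloaddition of a nitrile sulfide to an alkene.

What do you have on the left? Take the nitrile sulfide, `COC(=O)[C:6]#[N+:9][S-:8]`, and start at its carbon end. C6 carries a methyl ester group, attached through the carbonyl carbon, and a triple bond joins C6 to N9. N9 bears a formal positive charge and is bonded to S8, which bears a formal negative charge. Those three atoms, C6, N9 and S8, are the ones of this molecule that you need to watch.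

And the partner? The alkene, `C[C:7](C)=[CH:2]OC(F)(F)F`, has its double bond between C2 and C7. C7 carries two methyl groups. C2 carries one hydrogen and an oxygen, and that oxygen is bonded to a trifluoromethyl group, giving a trifluoromethoxy group on C2.

Which end meets which? As drawn, C6 bonds to C2, and S8 bonds to C7. Two bonds form, C6-C2 and S8-C7, and no bond breaks outright. What becomes of the multiple bonds? C6-N9 drops to a double bond, and C2-C7 drops to a single bond.

Now look at the right-hand side. The product, `COC(=O)[C:6]1=[N:9][S:8][C:7](C)(C)[C@H:2]1OC(F)(F)F`, has a new five-membered ring made of C6, N9, S8, C7 and C2, with no formal charges. In that ring, C6 bears the ester group, C7 the two methyl groups, and C2, a drawn stereocentre, the hydrogen and the trifluoromethoxy group.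

Counted from the separated molecules; in this class two molecules meet at the saddle point; all at B3LYP-D3(BJ)/def2-SVP in the gas phase, the geometries and harmonic frequencies too. Added here is the change in zero-point energy, the energy that a molecule's vibrations keep even at absolute zero. The barrier goes from 4.6 kcal/mol in electronic energy to 5.1 kcal/mol with zero-point energy: by +0.5 kcal/mol. 491 reactions counted for the class: a median correction of +1.0 kcal/mol, four in five between +0.7 kcal/mol and +1.3 kcal/mol. Adding 1.0 kcal/mol to the electronic barrier of each of these reactions gave the one with zero-point energy to within 0.3 kcal/mol in at least four cases in five: the margin to keep. This reaction's own sum, 5.6 kcal/mol, misses the computed 5.1 kcal/mol by 0.5 kcal/mol: outside the margin.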